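Two bonds have to be made in `N#Cc1cccc([N:1]=[N+:4]=[N-:8])c1.C[C:9]#[C:2]C(F)F>>C[c:9]1[n:1](-c2cccc(C#N)c2)[n:4][n:8][c:2]1C(F)F`: N1-C9 and N8-C2. None is drawn as broken outright: N1-N4, N4-N8 and C9-C2 stay as links in the product ring. N1 carries the benzene ring with the cyano group, N8 is the terminal nitrogen of the chain, C9 carries the methyl group and C2 carries the difluoromethyl group. As drawn, from left to right, this step is a 1,3-dipolar cycloaddition of an azide to an alkyne.

At the saddle point the reacting atoms N1, N4, N8, C2 and C9 form a ring of five atoms. That saddle point and the minima on both sides were optimised at B3LYP-D3(BJ)/def2-SVP in the gas phase, and each of the other levels is a single point on those structures. Anyone who picks a barrier out of a paper has to ask two things. How far does the barrier of this step differ from level to level? And how far does the reaction energy differ?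

The setting, unless another is named: electronic energy, B3LYP-D3(BJ)/def2-SVP, the gas phase, with a barrier measured from the complex of the two partners.

Start with the shifts, each taken from the level of the geometry. Begin with a different basis set and no dispersion term. In electronic energy in the gas phase, the change from B3LYP-D3(BJ)/def2-SVP to B3LYP/6-31G(d)//B3LYP-D3(BJ)/def2-SVP lowers the barrier, counted from the complex of the two partners, by 1.4 kcal/mol. Now put the dispersion term back on that same basis set. In electronic energy in the gas phase, the change from B3LYP-D3(BJ)/def2-SVP to B3LYP-D3(BJ)/6-31G(d)//B3LYP-D3(BJ)/def2-SVP lowers the barrier, counted from the complex of the two partners, by 1.2 kcal/mol. Then comes a different functional on that basis set. In electronic energy in the gas phase, the change from B3LYP-D3(BJ)/def2-SVP to M06-2X/6-31G(d)//B3LYP-D3(BJ)/def2-SVP raises the barrier, counted from the complex of the two partners, by 3.4 kcal/mol. Next is a different functional with a different basis set. In electronic energy in the gas phase, the change from B3LYP-D3(BJ)/def2-SVP to PBE0-D3(BJ)/def2-TZVP//B3LYP-D3(BJ)/def2-SVP moves the barrier, counted from the complex of the two partners, by 0.2 kcal/mol: the two values count as about the same. The last change is a different functional on the basis set of the geometry. In electronic energy in the gas phase, the change from B3LYP-D3(BJ)/def2-SVP to ωB97X-D/def2-SVP//B3LYP-D3(BJ)/def2-SVP raises the barrier, counted from the complex of the two partners, by 3.4 kcal/mol.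

How high is the barrier at each of these levels? Level after level on the same structures (the saddle point and the minima on both sides, from B3LYP-D3(BJ)/def2-SVP), the barrier in electronic energy above the complex of the two partners in the gas phase reads 22.1 kcal/mol at B3LYP-D3(BJ)/def2-SVP, 20.7 kcal/mol at B3LYP/6-31G(d), 20.9 kcal/mol at B3LYP-D3(BJ)/6-31G(d), 25.5 kcal/mol at M06-2X/6-31G(d), 21.9 kcal/mol at PBE0-D3(BJ)/def2-TZVP and 25.5 kcal/mol at ωB97X-D/def2-SVP.

Now the reaction energies, in the same order of levels. The step comes out with a reaction energy of -63.5 kcal/mol at B3LYP-D3(BJ)/def2-SVP in the gas phase, in electronic energy, between the minima at the two ends of the path. Next comes a reaction energy of -64.1 kcal/mol at B3LYP/6-31G(d)//B3LYP-D3(BJ)/def2-SVP in the gas phase, in electronic energy, between the minima at the two ends of the path. Beside it stands a reaction energy of -64.9 kcal/mol at B3LYP-D3(BJ)/6-31G(d)//B3LYP-D3(BJ)/def2-SVP in the gas phase, in electronic energy, between the minima at the two ends of the path. The calculation then has a reaction energy of -69.6 kcal/mol at M06-2X/6-31G(d)//B3LYP-D3(BJ)/def2-SVP in the gas phase, in electronic energy, between the minima at the two ends of the path. After that comes a reaction energy of -69.2 kcal/mol at PBE0-D3(BJ)/def2-TZVP//B3LYP-D3(BJ)/def2-SVP in the gas phase, in electronic energy, between the minima at the two ends of the path. The series closes with a reaction energy of -71.5 kcal/mol at ωB97X-D/def2-SVP//B3LYP-D3(BJ)/def2-SVP in the gas phase, in electronic energy, between the minima at the two ends of the path.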